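Which bonds have to be made and broken, and between which labelled atoms, in `[CH:6]#[N+:4][NH-:1].C1CC[C:7](=[O:3])C1>>C1CC[C:7]2(C1)[NH:1][N:4]=[CH:6][O:3]2`?

As drawn, from left to right, this step is a 1,3-dipolar cycloaddition of a nitrile imine to a carbonyl group.

Two bonds form: C6-O3 and N1-C7. C6-N4 is drawn triple on the left and double on the right, and O3-C7 drops to a single bond.

What sits at the reacting atoms on the left? In the first molecule, C6 carries one hydrogen, N4 bears the formal positive charge, and N1 bears one hydrogen and the formal negative charge. The second molecule is cyclopentanone, with C7 as its carbonyl carbon, O3 as its oxygen, and two ring methylene groups on C7.

What does the right side show? The product is drawn without formal charges. C7 carries O3, N1 and the two methylene groups, and it is the atom shared by the carbocycle and a five-membered ring of C7, N1, N4, C6 and O3.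

Each barrier stands above the separated molecules; the barriers told here are electronic energies, all at B3LYP-D3(BJ)/def2-SVP; every structure stays as optimised in the gas phase; a solvent model changes the energy alone. This step's barrier is 8.0 kcal/mol in the gas phase and 12.4 kcal/mol in a conductor-like polarizable continuum model of acetonitrile: a change of +4.4 kcal/mol. Among the steps counted for the class, 54 in all, the shift of the barrier has +2.9 kcal/mol as its median and +1.8 kcal/mol to +4.0 kcal/mol as the span of eight in ten; this step, itself counted, lies above that span. As for a further step of this class, add 2.9 kcal/mol to the value in the gas phase, and the result estimates that step's barrier in the conductor-like model of acetonitrile; the margin that goes with the estimate is 1.1 kcal/mol, the farthest that the span runs from its median; the margin speaks of the shift alone and leaves open whether the continuum model is right. This step's barrier by the rule is 8.0 kcal/mol plus 2.9 kcal/mol, which is 10.9 kcal/mol; in the conductor-like model of acetonitrile the calculation finds 12.4 kcal/mol, a distance of 1.5 kcal/mol, outside the margin; without the 2.9 kcal/mol of the rule the gap is 4.4 kcal/mol.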